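As drawn, in `COC(OC)[C:2](C)=[O+:5][BH3-:4]>>COC(OC)[C@@H:2](C)[O:5][BH2:4]`, the reacting carbon C2 carries a methyl group and a dimethoxymethyl group, and it is joined to O5 by a double bond. The step drawn here, read from left to right, is a hydride shift from boron to carbon in the Lewis adduct of a borane and a carbonyl compound. The reactant `[BH3-:4][O+:5]=[C:2](C)C(OC)OC` is a single molecule with two formal charges, a positive one on O5 and a negative one on B4, and B4 holds three hydrogens, H4 among them. The product `[BH2:4][O:5][C@H:2](C)C(OC)OC` is a neutral alkoxyborane, in which O5 links C2 to B4 and B4 holds two hydrogens. The new bond on the product side is H4-C2. B4-H4 is lost, and C2-O5 drops to a single bond. In the product, C2 bears four different substituents: the former H4, O5, the methyl group and the dimethoxymethyl group, and the drawing gives this centre one defined configuration. Each reaction energy is taken between the reactant and the product, each at its lowest located minimum; electronic energies in the gas phase are used throughout; only the level of the energy changes: the geometries are those of B3LYP-D3(BJ)/def2-SVP. This step's reaction energy reads -39.0 kcal/mol at M06-2X/def2-TZVP and -36.5 kcal/mol at ωB97M-V/def2-TZVP, a shift of +2.5 kcal/mol. Within the class, over 253 counted steps, the shift has its median at +2.2 kcal/mol; +1.8 kcal/mol to +2.6 kcal/mol holds eight of ten; this step is among those counted and lies inside that span. For a further step of this class, add 2.2 kcal/mol to the value at M06-2X/def2-TZVP, and the result estimates its reaction energy at ωB97M-V/def2-TZVP, give or take 0.4 kcal/mol, as far as that span reaches from the median; the margin tells how well the one level can stand in for the other in this class, not how accurate either is. Worked on this step, -39.0 kcal/mol plus 2.2 kcal/mol makes -36.8 kcal/mol; at ωB97M-V/def2-TZVP the calculation gives -36.5 kcal/mol, a gap of 0.3 kcal/mol, inside the margin.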